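`[CH:3]#[N+:2][CH2-:1].C/[N:4]=[CH:6]/CCC#N`

One reacting molecule has a terminal carbon, C3, which carries one hydrogen and is triple-bonded to N2. N2 bears a formal positive charge and is joined to the methylene end C1, which bears a formal negative charge. The other molecule has a nitrogen, N4, which carries a methyl group and is double-bonded to C6. C6 carries one hydrogen and a two-carbon chain ending in a cyano group. The reaction as drawn is `[CH:3]#[N+:2][CH2-:1].C/[N:4]=[CH:6]/CCC#N>>C[N:4]1[CH2:1][N:2]=[CH:3][C@@H:6]1CCC#N`. The step drawn here, read from left to right, is a 1,3-dipolar cycloaddition of a nitrile ylide to an imine.

Two bonds form, C3-C6 and C1-N4. C6-N4 drops to a single bond, and N2-C3 drops to a double bond. The product is a five-membered ring of three carbons and two nitrogens, and the cyano group reappears unchanged at the end of its chain. One saddle point connects these two ends of the path. How high is it? Does its height stay the same from one kind of energy to the next, and in which direction does each term move it? Where does the step end?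

For the numbers that follow, the level is ωB97M-V/def2-TZVP//B3LYP-D3(BJ)/def2-SVP in the gas phase and the energies are given in electronic energy, unless something else is named; a barrier is counted from the separated molecules. The calculation assigns the step a 6.6 kcal/mol barrier in electronic energy above the separated molecules at ωB97M-V/def2-TZVP//B3LYP-D3(BJ)/def2-SVP in the gas phase.

Zero-point energy is the vibrational energy that a molecule keeps even in its lowest vibrational state. With this term included, the step has an 8.4 kcal/mol barrier in electronic energy with zero-point energy above the separated molecules at ωB97M-V/def2-TZVP//B3LYP-D3(BJ)/def2-SVP in the gas phase. Read as a shift, going from electronic energy to electronic energy with zero-point energy at B3LYP-D3(BJ)/def2-SVP in the gas phase raises the barrier, counted from the separated molecules, by 1.8 kcal/mol.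

Enthalpy is the next kind of energy, and here the step has a 7.7 kcal/mol barrier in enthalpy above the separated molecules at ωB97M-V/def2-TZVP//B3LYP-D3(BJ)/def2-SVP in the gas phase. The corresponding shift is also available: going from electronic energy to enthalpy at B3LYP-D3(BJ)/def2-SVP in the gas phase raises the barrier, counted from the separated molecules, by 1.1 kcal/mol.

Free energy comes next, and the same saddle point now carries a 20.0 kcal/mol barrier in free energy (harmonic, 1 atm) above the separated molecules at ωB97M-V/def2-TZVP//B3LYP-D3(BJ)/def2-SVP in the gas phase. As a shift, going from electronic energy to free energy (harmonic, 1 atm) at B3LYP-D3(BJ)/def2-SVP in the gas phase raises the barrier, counted from the separated molecules, by 13.4 kcal/mol.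

The treatment of the low vibrational modes is a further choice, and the alternative treatment gives a 20.6 kcal/mol barrier in free energy (low modes after Grimme, 1 atm) above the separated molecules at ωB97M-V/def2-TZVP//B3LYP-D3(BJ)/def2-SVP in the gas phase.

The standard state is the remaining choice. With the harmonic treatment, the step then has an 18.1 kcal/mol barrier in free energy (harmonic, 1 M) above the separated molecules at ωB97M-V/def2-TZVP//B3LYP-D3(BJ)/def2-SVP in the gas phase. With the alternative treatment of the low modes, the same saddle point carries an 18.7 kcal/mol barrier in free energy (low modes after Grimme, 1 M) above the separated molecules at ωB97M-V/def2-TZVP//B3LYP-D3(BJ)/def2-SVP in the gas phase.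

The last question concerns the end of the path, the five-membered ring. The step has a -60.3 kcal/mol reaction energy in electronic energy between the minima at the two ends of the path at ωB97M-V/def2-TZVP//B3LYP-D3(BJ)/def2-SVP in the gas phase. The path shows a -53.4 kcal/mol reaction energy in electronic energy between the minima at the two ends of the path at B3LYP-D3(BJ)/def2-SVP in the gas phase.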